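In this step an acetyl group, a methyl group and an alkene carbon sit on one nitrogen, and an amino group and a methyl group sit on the other end of that alkene: `C[C:1](=O)[N:3](C)/[CH:7]=[C:6](\C)N>>C[C:1](=O)[C:6](C)(N)/[CH:7]=[N:3]\C`. The steps of its class are taken from two public data sets and computed anew: those in which the same pattern of bonds between the same elements forms, breaks and changes in order. The starting material is an amide whose nitrogen, N3, has three carbon neighbours and no hydrogen: the carbonyl carbon C1, a methyl carbon and the alkene carbon C7. C1 bears the carbonyl oxygen and a methyl group. C7 bears one hydrogen and is double-bonded to C6. C6 has no hydrogen, and its two other groups are a methyl group and a free amino group. Read along the chain, the reacting atoms run C1, N3, C7, C6. The acetyl group stands on N3, and C6 lies at the other end of the stretch through C7. In this step the acetyl group changes its place from N3 to C6. C1-C6 is the new bond, and N3-C1 breaks. N3-C7 rises to a double bond, and C6-C7 drops to a single bond. C1 keeps its oxygen and its methyl group, and the amino group stays on C6. What is new in the product is a ketone whose carbonyl carbon is joined to C6, a carbon with four different groups on it, and an imine made of C7 and N3, with a methyl group on N3 and a hydrogen on C7. Both drawn structures are open chains. At the saddle point of this step, C1, N3, C7 and C6 form a ring of four atoms. Both barriers are electronic energies in the gas phase, counted from the minimum at the reactant end of the path, on geometries from B3LYP-D3(BJ)/def2-SVP. +0.2 kcal/mol: by so much this step's barrier moves from M06-2X/def2-TZVP, 76.5 kcal/mol, to ωB97M-V/def2-TZVP, 76.7 kcal/mol. In its class, 196 steps computed alike, the same change comes to -1.6 kcal/mol in the median and to between -2.2 kcal/mol and 0.0 kcal/mol in eight of ten: this step lies over the upper end of that span. The barrier at M06-2X/def2-TZVP with the class's median added came within 1.6 kcal/mol of the barrier at ωB97M-V/def2-TZVP in eight of ten or more of these steps: allow for as much on a next step of the class. For this step the sum did not come within the allowance: 74.9 kcal/mol, 1.8 kcal/mol from its barrier at ωB97M-V/def2-TZVP; without the median added the miss is 0.2 kcal/mol; this step is one of the 196 steps counted.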